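`C[SiH:7](C)[CH2:5]/[CH:6]=[CH:8]/c1ccc(F)cc1>>C[SiH:7](C)[C@@H:8](c1ccc(F)cc1)[CH:6]=[CH2:5]`

`C[SiH:7](C)[CH2:5]/[CH:6]=[CH:8]/c1cccc([N+](=O)[O-])c1>>C[SiH:7](C)[C@H:8](c1cccc([N+](=O)[O-])c1)[CH:6]=[CH2:5]`

As drawn, from left to right, either reaction is a 1,3-silyl shift of an allylsilane.

The single change between the two structures is the aryl group on C8: the 4-fluorophenyl member carries a 4-fluorophenyl ring at that carbon, and the 3-nitrophenyl member carries a 3-nitrophenyl ring. In the first of these rings the fluorine stands para to the ring carbon bonded to C8; in the second, the nitro group stands meta to that ring carbon. Each reactant is an allylsilane in which Si7 bears two methyl groups and one hydrogen and is bonded to the methylene carbon C5. C5 is bonded to C6, and C6 is joined by a double bond to C8, the alkene being drawn trans. In both reactions, Si7-C8 forms and Si7-C5 breaks, so the silyl group passes from one end of the three-carbon unit to the other. In the same step, C5-C6 rises to a double bond and C6-C8 drops to a single bond. The varied group therefore sits directly on a reacting atom, C8, where the new bond to silicon forms. Neither aromatic ring gains or loses a bond. Each product is again an allylsilane: C8 now bears the dimethylsilyl group, the aryl ring, one hydrogen and C6, and is drawn as a stereocentre, while C6 and C5 form a terminal alkene.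

Every barrier below is an electronic energy at B3LYP-D3(BJ)/def2-SVP; both members' barriers are counted from the reactant at its lowest located minimum; at 1.0 kcal/mol or less a gap counts as too close to call; one set of geometries, from the gas phase, serves both media.

In the gas phase the barrier is 48.6 kcal/mol for the 4-fluorophenyl member and 46.9 kcal/mol for the 3-nitrophenyl member: the 3-nitrophenyl member has the lower barrier, by 1.7 kcal/mol.

In a conductor-like polarizable continuum model of acetonitrile, the 4-fluorophenyl member has a barrier of 47.2 kcal/mol and the 3-nitrophenyl member one of 45.5 kcal/mol; between the two lies a gap of 1.7 kcal/mol, the 3-nitrophenyl member being the lower.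

The 4-fluorophenyl member's barrier moves by -1.4 kcal/mol from the gas phase to the conductor-like model of acetonitrile, the 3-nitrophenyl member's by -1.4 kcal/mol: taken as the 3-nitrophenyl member's barrier less the 4-fluorophenyl member's, the gap is -1.7 kcal/mol before the change and after, the same to the tenth.

With 245 pairs of 186 reactions of this class counted, the median size of a barrier's move is 1.1 kcal/mol, that of a gap's move 0.3 kcal/mol; 0.9 kcal/mol or less is the move of eight gaps in ten; where the gap is called in the gas phase, in 158 pairs, the order holds in the conductor-like model of acetonitrile in 152, turns in none and is too close to call in 6; the count takes in this pair too.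

With a further pair of the class in view, the gap in the conductor-like model of acetonitrile is usually found within 0.9 kcal/mol of the gap in the gas phase; against a gap's 0.3 kcal/mol, a barrier's own median move is 1.1 kcal/mol: twice as much or more; none of these numbers says how accurate the continuum model is.

The gap of this pair moves by 0.0 kcal/mol, which lies within the 0.9 kcal/mol that covers eight cases of ten; and the order stands: the lower barrier is the 3-nitrophenyl member's in the gas phase and in the conductor-like model of acetonitrile.

How often such an estimate holds was counted on some computed cases of the class; for further cases it may hold less often.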